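Start with the drawing: `C[C:5](=[S:9])[O:3][c:8]1ccccc1C1CCC1>>C[C:5]([S:9][c:8]1ccccc1C1CCC1)=[O:3]`. On the left, C5 carries a methyl group, a double bond to S9 and a single bond to O3, and O3 in turn is bonded to the ring carbon C8. The ring position next to C8 bears a cyclobutyl group. S9 and C8 share no bond on the left. As drawn, from left to right, this step is a 1,3 shift of an aryl group from oxygen to sulfur in O-aryl thiono compounds. What exactly must change? C8-S9 forms and C8-O3 breaks. On the right, O3-C5 rises to a double bond and C5-S9 drops to a single bond.

That leaves several things open. How long are the two bonds at C8 at the saddle point? How much bonding remains across them? Where between reactant and product does that structure lie? Does charge gather on O3 or on S9?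

Lengths need a baseline. The calculation has C8-O3 measuring 1.40 Å at the reactant end of the path and C8-S9 measuring 1.79 Å at the product end of the path. The saddle point itself has C8-S9 at 2.33 Å and C8-O3 at 1.90 Å at the transition state.

How much bonding do those distances carry? Bond orders are Wiberg bond orders in the IAO basis and charges are IAO charges, at B3LYP-D3(BJ)/def2-SVP. The optimised structure has a C8-S9 bond order of 0.52 at the transition state and a C8-O3 bond order of 0.41. What of the two bonds at C5? Here the same structure has an O3-C5 bond order of 1.49 and a C5-S9 bond order of 1.37. Measured against the two ends, C8-S9 has made 51% of its change in bond order, and C8-O3 has made 57% of its change in bond order.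

Where does this place the structure along the path? The saddle point is central, with a synchronicity of 0.95 at the transition state. And is there any pause on the way? Along the path the bonds change in one stage.

Now the charges on the two atoms at the ends of the moving group's journey. O3 carries -0.28 e on O3 at the reactant end of the path and -0.36 e on O3 at the transition state. S9 carries -0.15 e on S9 at the reactant end of the path and -0.06 e on S9 at the transition state.

How high is the pass? Unless something else is named, an energy here is an electronic energy at M06-2X/def2-TZVP on geometries from B3LYP-D3(BJ)/def2-SVP in the gas phase and a barrier is counted from the minimum at the reactant end of the path. For this shift the calculation comes to a barrier of 46.5 kcal/mol above the minimum at the reactant end of the path, in electronic energy at M06-2X/def2-TZVP//B3LYP-D3(BJ)/def2-SVP in the gas phase. Does a polar continuum alter the height? The barrier, counted from the reactant at its lowest located minimum, moves by 0.0 kcal/mol on the way from the gas phase into the SMD (solvation model based on density) continuum model of acetonitrile, at B3LYP-D3(BJ)/def2-SVP, in electronic energy: the two values count as about the same.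

Where does the step end? It closes with a reaction energy of -10.0 kcal/mol between the minima at the two ends of the path, in electronic energy at M06-2X/def2-TZVP//B3LYP-D3(BJ)/def2-SVP in the gas phase.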